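`C[CH2:9]C.C[C-:1]=[N+:5]=[N:2]O`

Let us draw the ring on the board. Five atoms carry everything that changes: C9, H9, N2, N5 and C1. Going round, C9 holds H9, H9 faces N2, N2 is bonded to N5, N5 is bonded to C1, and C1 faces C9 again. The two partners are propane, `C[CH2:9]C`, and the open-chain species `C[C-:1]=[N+:5]=[N:2]O`. In propane, C9 is the middle carbon, with a methyl group on each side and H9 on it. In the other partner, C1 bears a methyl group and the formal negative charge, N5 bears the formal positive charge, and N2 carries the hydroxyl group.

The product is `C/[C:1](=[N:5]/[NH:2]O)[CH:9](C)C`. We read the changes straight off the drawings. C9-C1 forms, which puts the isopropyl group on C1. N2-H9 forms, which leaves N2 with a hydrogen next to its hydroxyl group. C9-H9 breaks. Between the two nitrogens, N2-N5 drops to a single bond. So one hydrogen crosses the ring from carbon to nitrogen, and on the other side of the ring a carbon-carbon bond closes.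

What do we want to know? Where along the path does the transition state lie? Do the bonds change in one go or in separate phases? Which of the two new bonds has come further at the top? And how high is the top?

Two conventions go on the board next: the bond orders are of Wiberg's kind, in the IAO basis, and energies are given in electronic energy at B3LYP-D3(BJ)/def2-SVP in the gas phase, unless something else is named, and a barrier is counted from the complex of the two partners.

We start on the reactant side and look at where H9 stands between C9 and N2, and at the gap across the ring from C9 to C1. The calculation gives a point there: 24% into the stretch of the path in which the bonds change, the electronic energy at B3LYP-D3(BJ)/def2-SVP in the gas phase stands at 34.6 kcal/mol above the complex of the two partners; C9-C1 is 2.47 Å long (bond order 0.11), N2-H9 is 1.58 Å long (0.16), C9-H9 is 1.13 Å long (0.78).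

Now the top. The calculation places it as follows: the transition state comes at 36% of the stretch of the path in which the bonds change. As for its character, judged by how far the bond changes have come, the transition state is central. Its height comes out as a barrier of 41.4 kcal/mol in electronic energy above the complex of the two partners at B3LYP-D3(BJ)/def2-SVP in the gas phase. A single-point energy on the same geometry gives a barrier of 42.8 kcal/mol in electronic energy above the complex of the two partners at ωB97M-V/def2-TZVP//B3LYP-D3(BJ)/def2-SVP in the gas phase.

Which of the two new bonds has come further there? By the calculated bond orders, N2-H9 is further along than C9-C1 at the transition state. We can also ask each bond where it passes its own midpoint. For the two bonds to hydrogen, N2-H9 reaches half of its change at 36% of the stretch of the path in which the bonds change, and C9-H9 reaches half of its change at 36% of that stretch. For the carbon-carbon bond, C9-C1 reaches half of its change at 43% of that stretch. On the question of phases, along the path the bonds change in one stage.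

Next we go over to the product side. What to look at there is which atom holds H9, and what distance still separates C9 from C1. In the calculation, 76% into the stretch of the path in which the bonds change, the electronic energy at B3LYP-D3(BJ)/def2-SVP in the gas phase stands at 12.9 kcal/mol above the complex of the two partners; C9-C1 is 2.06 Å long (bond order 0.78), N2-H9 is 1.01 Å long (0.84), C9-H9 is 1.87 Å long (0.05).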